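`Cl/[CH:7]=[CH:5]\[CH:2]=[CH2:4].O=C/[CH:6]=[CH:8]/Cl`

Start with the drawing. One molecule is the same in both reactions: `O=C/[CH:6]=[CH:8]/Cl`, an aldehyde with the formyl group on C6 and a chlorine on C8. The other is a diene with a bare methylene end at C4 and a substituted end at C7. The group on C7 is the one change: chlorine in `[CH2:4]=[CH:2]/[CH:5]=[CH:7]\Cl`, methoxy in `[CH2:4]=[CH:2]/[CH:5]=[CH:7]\OC`. C4-C6 and C7-C8 form, and the product is a six-membered ring. C2-C5 rises to a double bond, while C4-C2, C5-C7 and C6-C8 each drop to a single bond. The varied group therefore sits directly on an atom that gains a bond.

The forecaster reasoned that a methoxy group would be a strong donor and would concentrate density on C4. It thought this would narrow the frontier orbital gap with the aldehyde. The forecaster expected chlorine to activate the diene far less and to leave it comparatively electron-poor. It concluded that the methoxy member would have the lower barrier by a clear gap.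

Barriers are counted from the separated molecules; unless something else is named they are given in electronic energy, in the gas phase, at ωB97M-V/def2-TZVP//B3LYP-D3(BJ)/def2-SVP. Each member's transition state is the endo one; the exo paths are not compared here. The blind forecast that the methoxy member would have the lower barrier holds: the barrier in electronic energy above the separated molecules at ωB97M-V/def2-TZVP//B3LYP-D3(BJ)/def2-SVP in the gas phase for the methoxy member, 23.0 kcal/mol, is lower than that for the chloro member, 25.9 kcal/mol. As to the size of the gap, the blind forecast of 4.0 kcal/mol for the gap by which the methoxy member would lie below the other, both barriers taken in electronic energy above the separated molecules at ωB97M-V/def2-TZVP//B3LYP-D3(BJ)/def2-SVP in the gas phase, came out 1.1 kcal/mol too large, which counts as a hit. Read from one member to the other, the barrier in electronic energy above the separated molecules at ωB97M-V/def2-TZVP//B3LYP-D3(BJ)/def2-SVP in the gas phase of the chloro member lies 2.9 kcal/mol above that of the methoxy member.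

Now the transition states, one bond at a time. C7 carries the varied group, and C7-C8 is the bond to look at next. The bond orders are of Wiberg's kind, in the IAO basis, at B3LYP-D3(BJ)/def2-SVP. The two members are about the same in the C7-C8 distance and the mean share of their change in bond order that the two forming bonds have made, all at the transition state. At the methylene end of the diene, C4-C6 at the transition state of the chloro member, 2.40 Å, is longer than that bond at the transition state of the methoxy member, 2.29 Å. Next, each member's two distances side by side. In the chloro member, C7-C8 at the transition state of the chloro member, 2.15 Å, is shorter than C4-C6, 2.40 Å. Then the methoxy member: C7-C8 at the transition state of the methoxy member, 2.16 Å, is shorter than C4-C6, 2.29 Å.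

How evenly do the two forming bonds change? The synchronicity at the transition state of the methoxy member, 0.91, is larger than that at the transition state of the chloro member, 0.81. And where on the path do the saddle points sit? The transition state is early in both members.

Where does the step end? For the finished rings, the reaction energy in electronic energy between the separate, relaxed molecules of the two sides at ωB97M-V/def2-TZVP//B3LYP-D3(BJ)/def2-SVP in the gas phase for the methoxy member, -42.9 kcal/mol, is higher than that for the chloro member, -44.9 kcal/mol. For comparison, the barrier in electronic energy above the separated molecules at B3LYP-D3(BJ)/def2-SVP in the gas phase for the chloro member, 18.2 kcal/mol, is higher than that for the methoxy member, 16.0 kcal/mol.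

Does the C4-C6 distance go along with the barrier here?

In this pair the lower barrier in electronic energy above the separated molecules at ωB97M-V/def2-TZVP//B3LYP-D3(BJ)/def2-SVP in the gas phase goes with the shorter C4-C6 distance at the transition state.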